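The ring of atoms in which the bonds change is assembled from the two molecules on the left of `[N-:8]=[N+:2]=[O:9].COC(=O)O[CH:5]=[CH2:1]>>COC(=O)O[C@@H:5]1[O:9][N:2]=[N:8][CH2:1]1`. As drawn, from left to right, this step is a 1,3-dipolar cycloaddition of nitrous oxide to an alkene. One partner is nitrous oxide, `[N-:8]=[N+:2]=[O:9]`, a chain of three atoms with N2 in the middle, N8 at one end and O9 at the other. As drawn, N2 bears a positive formal charge and N8 a negative one. The other partner is vinyl methyl carbonate, `COC(=O)O[CH:5]=[CH2:1]`, whose carbon-carbon double bond joins C5 and C1. C1 is the methylene end of the alkene, and C5 carries the methyl carbonate group through an oxygen atom. The right side holds a single molecule, `COC(=O)O[C@@H:5]1[O:9][N:2]=[N:8][CH2:1]1`, with a ring of five atoms. Two bonds are new there. O9-C5 forms, joining the oxygen of nitrous oxide to the alkene carbon that bears the carbonate group. N8-C1 forms, joining the end nitrogen to the methylene carbon. No bond breaks as drawn. O9-N2 drops to a single bond, and C5-C1 drops to a single bond. The product carries no formal charges. C5 is a stereocentre in the product, drawn as one of its two mirror forms. Geometries, harmonic frequencies and energies are all computed at B3LYP-D3(BJ)/def2-SVP in the gas phase; the class is one in which two molecules become one; for both reaction energies the reactant side's energy is taken off the product side's: a difference between the separate, relaxed molecules of the two sides; 298.15 K, every species an ideal gas at 1 atm. A correction of +14.3 kcal/mol leads from this step's reaction energy of -10.9 kcal/mol in electronic energy to 3.4 kcal/mol in free energy. Two molecules end as one, so free motion has turned into vibration: the entropy term alone comes to +12.3 kcal/mol; beside the entropy term stands +2.0 kcal/mol of zero-point energy and thermal enthalpy. Taking every class together, over 22,021 computed steps in which two molecules become one, none larger than 28 non-hydrogen atoms, the median of the corrections is +18.1 kcal/mol and four in five fall between +16.1 kcal/mol and +19.7 kcal/mol; without a class to go by, the estimate is the electronic reaction energy plus 18.1 kcal/mol, give or take 2.0 kcal/mol. That count is mostly of cycloadditions, though, and a whole class of any kind can lie outside its margin, often at about 15 kcal/mol. The 152 steps counted for this class have their median correction at +14.3 kcal/mol, and four in five of the corrections lie between +13.6 kcal/mol and +15.3 kcal/mol; this step lies inside that range. Knowing the class sharpens the estimate: add 14.3 kcal/mol to the electronic reaction energy of a further step to reach the one in free energy, margin 1.0 kcal/mol (how far that range reaches from its median); neither margin says how accurate a reaction energy is at this level: each measures the spread of the correction. This step by the coarser rule: 7.2 kcal/mol, against 3.4 kcal/mol from the calculation, a gap of 3.8 kcal/mol, outside that rule's margin of 2.0 kcal/mol. The class's rule on this step: -10.9 kcal/mol plus 14.3 kcal/mol gives 3.4 kcal/mol, which is the computed value to the tenth; here the class's rule comes nearer. On the same geometries ωB97M-V/def2-TZVP gives this step an electronic reaction energy of -16.3 kcal/mol. In free energy that makes -2.0 kcal/mol, so the sign there depends on the level.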